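Notes to self on `c1coc([C:1]([CH2:5][CH2:4][CH:2]=[CH2:7])=[CH2:3])n1>>c1coc([C:1](=[CH2:5])[CH2:3][CH2:7][CH:2]=[CH2:4])n1`. Start with what is attached where. C1 carries the oxazolyl ring, a methylene end C3 by a double bond, and the chain carbon C5. C5 is joined to C4, C4 to C2, and C2 ends in the methylene C7. C2 carries nothing beyond its hydrogen. Now the bonds. C7-C3 forms and C4-C5 breaks. C1-C3 drops to a single bond and C5-C1 rises to a double bond. C7-C2 drops to a single bond and C2-C4 rises to a double bond. The reacting atoms make a ring of six atoms at the saddle point, a chair. Written out plainly, reactant `C=CCCC(=C)c1ncco1` and product `C=CCCC(=C)c1ncco1` are the same string.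

What one would expect before any number: the forecaster reasoned that both sides are one and the same compound, so the reaction energy should vanish. For the climb, the forecaster thought of the unsubstituted parent rearrangement as the reference. It reasoned that C1 would take on radical-like character at the saddle point, and that the oxazolyl ring could delocalise it. The forecaster concluded that the barrier should therefore lie below the parent's.

Conventions, once: barriers are counted from the reactant at its lowest located minimum; unless something else is named they are given in electronic energy, in the gas phase, at ωB97M-V/def2-TZVP//B3LYP-D3(BJ)/def2-SVP. With those fixed, the saddle point stands as a 34.3 kcal/mol barrier in electronic energy above the reactant at its lowest located minimum at ωB97M-V/def2-TZVP//B3LYP-D3(BJ)/def2-SVP in the gas phase. On that height, the blind forecast of 30.0 kcal/mol for the barrier in electronic energy above the reactant at its lowest located minimum at ωB97M-V/def2-TZVP//B3LYP-D3(BJ)/def2-SVP in the gas phase was 4.3 kcal/mol too low. The blind forecast of 0.0 kcal/mol for the reaction energy in electronic energy between the separate, relaxed molecules of the two sides at ωB97M-V/def2-TZVP//B3LYP-D3(BJ)/def2-SVP in the gas phase was exactly right, which counts as a hit.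

Next, the starting point of the count. Counting from the other zero, the same saddle point means a 32.8 kcal/mol barrier in electronic energy above the minimum at the reactant end of the path at ωB97M-V/def2-TZVP//B3LYP-D3(BJ)/def2-SVP in the gas phase.

Then the level, geometries kept fixed: on the geometries optimised at B3LYP-D3(BJ)/def2-SVP, the saddle point's and those of the minima on both sides, the barrier in electronic energy above the reactant at its lowest located minimum in the gas phase comes to 28.3 kcal/mol at B3LYP-D3(BJ)/def2-SVP, 28.8 kcal/mol at B3LYP/6-31G(d), 31.0 kcal/mol at M06-2X/6-311+G(d,p), 31.9 kcal/mol at ωB97X-D/def2-SVP and 34.3 kcal/mol at ωB97M-V/def2-TZVP. Shifts against the geometry's own level, one by one. In electronic energy in the gas phase, the change from B3LYP-D3(BJ)/def2-SVP to B3LYP/6-31G(d)//B3LYP-D3(BJ)/def2-SVP moves the barrier, counted from the reactant at its lowest located minimum, by 0.5 kcal/mol, which counts as about the same. In electronic energy in the gas phase, the change from B3LYP-D3(BJ)/def2-SVP to M06-2X/6-311+G(d,p)//B3LYP-D3(BJ)/def2-SVP raises the barrier, counted from the reactant at its lowest located minimum, by 2.6 kcal/mol. Finally, in electronic energy in the gas phase, the change from B3LYP-D3(BJ)/def2-SVP to ωB97X-D/def2-SVP//B3LYP-D3(BJ)/def2-SVP raises the barrier, counted from the reactant at its lowest located minimum, by 3.5 kcal/mol.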